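`C[C:8](=[CH2:7])[CH2:6][S:3][C:4]#[N:1]>>C[C:8]([CH2:7][N:1]=[C:4]=[S:3])=[CH2:6]`

`C[Si](C)(C)O[C:8](=[CH2:7])[CH2:6][S:3][C:4]#[N:1]>>C[Si](C)(C)O[C:8]([CH2:7][N:1]=[C:4]=[S:3])=[CH2:6]`

The two reactions drawn here belong to one class: read from left to right, each is a [3,3]-sigmatropic rearrangement of an allylic cyanate or thiocyanate to an isocyanate or isothiocyanate.

The single change between the two structures is the group on C8: a methyl group in the methyl member, and a trimethylsiloxy group, bound to C8 through its oxygen, in the trimethylsiloxy member. Each reactant is an allylic thiocyanate. The methylene carbon C6 carries S3, S3 carries the cyano carbon C4, and C4 is triply bonded to the nitrogen N1; C6 is also joined to C8, and C8 is doubly bonded to the terminal methylene carbon C7. In both members the new bond N1-C7 forms and S3-C6 breaks. Along the same chain of atoms, C4-S3 rises to a double bond, N1-C4 drops to a double bond, C6-C8 rises to a double bond and C8-C7 drops to a single bond. No bond to the changed group forms or breaks, and none to C8 does. The group stands next to the two carbons that do change partners: C6, which loses sulfur, and C7, which acquires nitrogen. Each product is an allylic isothiocyanate, in which C7 carries N1, C4 is doubly bonded to both N1 and S3, and the carbon-carbon double bond lies between C8 and C6, with the methyl or trimethylsiloxy group on C8.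

Both members' barriers are counted from the reactant at its lowest located minimum; no lower barrier is named where the two lie within 1.0 kcal/mol; the geometries come from the gas phase for both media; every barrier below is an electronic energy at B3LYP-D3(BJ)/def2-SVP.

In the gas phase the barrier is 19.3 kcal/mol for the methyl member and 20.6 kcal/mol for the trimethylsiloxy member: the two lie 1.3 kcal/mol apart, and the methyl member has the lower barrier.

The methyl member comes to a barrier of 19.6 kcal/mol in a conductor-like polarizable continuum model of toluene, the trimethylsiloxy member to one of 20.8 kcal/mol: the methyl member has the lower barrier, by 1.2 kcal/mol.

The change from the gas phase to the conductor-like model of toluene moves the methyl member's barrier by +0.3 kcal/mol and the trimethylsiloxy member's by +0.2 kcal/mol; the gap between the two, counted as the trimethylsiloxy member's barrier less the methyl member's, changes from +1.3 kcal/mol to +1.2 kcal/mol, by 0.1 kcal/mol.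

Across 206 counted pairs of 148 reactions in this class, the same change of medium moves a barrier by 0.6 kcal/mol in the median and a pair's gap by 0.4 kcal/mol, sizes without sign; eight of ten gaps move by 1.1 kcal/mol or less; counted over the 141 pairs whose gap is called in the gas phase: the same order in the conductor-like model of toluene in 137, the other order in none, too close to call in 4; this pair is one of those counted.

Turning to a further pair of the class, the gap in the conductor-like model of toluene is usually found within 1.1 kcal/mol of the gap in the gas phase; the barriers themselves move somewhat further: 0.6 kcal/mol in the median against 0.4 kcal/mol, less than twice as far; how true the continuum model is lies outside these numbers.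

This pair's gap moves by 0.1 kcal/mol, within the allowance of 1.1 kcal/mol; the pair's order holds: the methyl member has the lower barrier in the gas phase and in the conductor-like model of toluene.

How often such an estimate holds was counted on some computed cases of the class; for further cases it may hold less often.

Outside that comparison, on the same geometries, the more reliable ωB97M-V/def2-TZVP gives gas-phase barriers of 27.4 kcal/mol for the methyl member and 29.6 kcal/mol for the trimethylsiloxy member.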